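The structures as drawn, `C[N+:2](C)([O-:5])[CH2:9]/[CH:6]=[CH:8]/c1ccccn1>>C[N:2](C)[O:5][C@H:8](c1ccccn1)[CH:6]=[CH2:9]`, place two methyl groups and the oxygen O5 on the nitrogen N2; N2 carries the formal positive charge and O5 the formal negative charge. The fourth group on N2 is the methylene carbon C9, which stands next to the alkene carbon C6. C6 is double-bonded to C8, and C8 bears a hydrogen and a pyridine ring, attached through the ring carbon next to the ring nitrogen. As drawn, from left to right, this step is a [2,3]-Meisenheimer rearrangement of an allylic amine oxide. C9-N2 breaks, which detaches the methylene carbon from the nitrogen. C8-O5 forms, which joins the oxygen to the carbon that holds the pyridine ring. C6-C9 rises to a double bond, and C8-C6 drops to a single bond. The product carries no formal charges: N2 is neutral, C8 is a stereocentre with O5, a hydrogen, the pyridine ring and C6 on it, and C9 is a terminal methylene end. Harmonic frequencies, geometries and energies all come from B3LYP-D3(BJ)/def2-SVP, gas phase; both barriers are heights above the reactant at its lowest located minimum; throughout this class one molecule passes through the saddle point. No vibration is ever at rest; what all of them keep at absolute zero is the zero-point energy, and its change enters the barrier. This step's barrier: 9.4 kcal/mol in electronic energy, 7.7 kcal/mol with zero-point energy; the correction is -1.7 kcal/mol. In the 91 steps counted for this class the median correction is -1.5 kcal/mol, four in five from -1.9 kcal/mol to -0.9 kcal/mol; this step's correction lies inside that range. To estimate a further step of this class, take 1.5 kcal/mol off its electronic barrier and expect to be within 0.6 kcal/mol, as for at least four in five counted steps. 9.4 kcal/mol less 1.5 kcal/mol leaves 7.9 kcal/mol; computed: 7.7 kcal/mol; the gap, 0.2 kcal/mol, lies inside the margin. With the geometries unchanged, a better level, ωB97M-V/def2-TZVP, gives this step an electronic barrier of 21.1 kcal/mol.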